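Student: How close can someone get to the transition state of this rearrangement from the drawing alone?

Let us begin with what the forecaster could see. It had the reactant `C[C:3](=[CH2:9])[O:1][CH2:4]/[CH:6]=[CH:2]/C(F)(F)F` and the product `C[C:3]([CH2:9][C@@H:2](C(F)(F)F)[CH:6]=[CH2:4])=[O:1]`, the list of bonds that change, the method and the medium. It had no energy, no length and no bond order from the calculation.

The drawing itself says a good deal. O1 links an isopropenyl unit, made of C3 with its methyl group and the methylene end C9, to an allyl unit made of C4, C6 and C2. C2 carries the trifluoromethyl group. In the product C9-C2 is a new bond, and O1-C4 is lost. C3-O1 rises to a double bond, and so does C4-C6. C9-C3 drops to a single bond, and so does C6-C2. The six reacting atoms O1, C3, C9, C2, C6 and C4 make up a ring of six atoms at the transition state, and its shape is a chair.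

Now the reasoning from these structures. The forecaster reasoned that the methyl group on C3 would stabilise the developing ketone and would bring the barrier slightly down. It thought that the trifluoromethyl group would draw electron density out of the allyl terminus. To the forecaster, C2 should then be a poorer partner for C9, and the allyl fragment should be less willing to carry partial positive character as the ether bond loosens. The forecaster concluded that the barrier should stay at the value of a simple ether of this kind or somewhat above it. It expected the forming carbon-carbon contact next to the trifluoromethyl group to be somewhat longer than usual. The forecaster pictured the breaking carbon-oxygen bond as stretched to a shorter distance than that contact. As for the look of the saddle point, the forecaster assumed that neither of the two bonds would dominate and that the transition state would be central.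

We turn to the calculation, and geometry comes before energy. In the optimised saddle point we find C9-C2 at 2.31 Å at the transition state, against C9-C2 at 1.54 Å at the product end of the path. The blind forecast of 2.27 Å for C9-C2 at the transition state was 0.04 Å too short, which counts as a hit. The ether bond starts with O1-C4 at 1.42 Å at the reactant end of the path and reaches O1-C4 at 1.87 Å at the transition state. On this second distance, the forecast of 1.94 Å for O1-C4 was 0.07 Å too long, which counts as a hit.

How far have the bonds come in terms of bond order? A word on definitions is needed here: the charges are IAO charges and the bond orders are of Wiberg's kind, in the IAO basis, at B3LYP-D3(BJ)/def2-SVP. The new contact shows a C9-C2 bond order of 0.32 at the transition state, and C9-C2 has covered 33% of the way to its product bond order. For the ether linkage the analysis has an O1-C4 bond order of 0.47, and O1-C4 has covered 50% of the way to its product bond order. The mean is also available: on average the two forming and breaking bonds stand at 42% of their change in bond order. Along the whole way, the path runs in one stage. Regarding the position of the saddle point, the blind forecast that the transition state would be central holds: the saddle point is central.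

What remains is the height of the climb, and it needs a convention: barriers are counted from the reactant at its lowest located minimum; unless something else is named they are given in enthalpy, in the gas phase, at ωB97X-D/def2-TZVP//B3LYP-D3(BJ)/def2-SVP. The overall change from ether to ketone comes with a reaction energy of -22.0 kcal/mol in enthalpy between the separate, relaxed molecules of the two sides at ωB97X-D/def2-TZVP//B3LYP-D3(BJ)/def2-SVP in the gas phase. To get there the molecule has to pass a barrier of 31.3 kcal/mol in enthalpy above the reactant at its lowest located minimum at ωB97X-D/def2-TZVP//B3LYP-D3(BJ)/def2-SVP in the gas phase. The blind forecast of 30.0 kcal/mol for the barrier in enthalpy above the reactant at its lowest located minimum at ωB97X-D/def2-TZVP//B3LYP-D3(BJ)/def2-SVP in the gas phase was 1.3 kcal/mol too low, which counts as a hit.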